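What bonds change when ethene meets the molecule drawn beside it, and what does the barrier of that step come to once it is corrected? The step is `[CH2:7]=[CH2:5].[H]/N=[C:2](\C(N)=O)[OH:3]>>[H]/N=[C:2](\C(N)=O)[CH2:7][CH2:5][OH:3]`. The bonds that change in this step: a carbon-carbon bond forms, a carbon-oxygen bond forms, a carbon-oxygen bond breaks and a carbon-carbon double bond becomes a single bond; the members of its class, steps that start from two molecules, drawn from a public data set and recomputed here, share this pattern. For the class it counts which bonds change and which of them share an atom, nothing else in the molecules; no member has more than 10 non-hydrogen atoms. In the amide-bearing molecule, C2 carries three groups: the hydroxyl oxygen O3 by a single bond, a nitrogen with one hydrogen by a double bond, and the carbonyl carbon of a primary amide group by a single bond. That carbonyl carbon stands next to C2 and bears a doubly bonded oxygen and an amino group. O3 bears one hydrogen. In ethene, C5 and C7 are joined by a double bond, and each bears two hydrogens and no other group. The two carbons are alike as drawn, and the labels tell them apart: C7 is the one that meets C2, and C5 is the one that meets O3. C7-C2 forms and C5-O3 forms. C2-O3 breaks, and the hydroxyl oxygen passes from C2 to C5. C5-C7 drops to a single bond. At the saddle point the reacting atoms form a ring of four atoms, in the sequence C2, C7, C5, O3. What is new in the product is a chain of two methylene groups on C2: C7 now bears C2, and C5 now bears the hydroxyl group with O3. B3LYP-D3(BJ)/def2-SVP for energies, geometries and harmonic frequencies alike, ideal gases at 298.15 K and 1 atm each; in this class two molecules meet at the saddle point, and barriers count from the separated molecules. Three terms lead from the electronic barrier to the free energy of activation: zero-point energy, thermal enthalpy, and minus the temperature times the entropy, each as a change. A correction of +11.7 kcal/mol leads from this step's barrier of 62.5 kcal/mol in electronic energy to 74.2 kcal/mol in free energy. +12.1 kcal/mol is the entropy term by itself: where two molecules moved and turned freely, one unit does so at the saddle point, and the rest has become vibration. The class is counted over 170 steps: their median correction is +12.6 kcal/mol, and four in five of them fall between +9.8 kcal/mol and +14.2 kcal/mol; the step told here lies inside that range. To estimate a further step of this class, add 12.6 kcal/mol to its electronic barrier and expect to be within 2.8 kcal/mol, as for at least four in five counted steps. Tried on this step: 62.5 kcal/mol and 12.6 kcal/mol add up to 75.1 kcal/mol; the calculation gives 74.2 kcal/mol: 0.9 kcal/mol off, inside the margin.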